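The bonds that have to break in `C[C@H:2]1[C:9](=[O:8])[CH2:1][CH:7]=[C:5]1c1ccoc1>>C/[CH:2]=[C:5](/c1ccoc1)[CH:7]=[CH2:1].[C-:9]#[O+:8]` are C2-C9 and C1-C9, and both end on the carbonyl carbon C9. As drawn, from left to right, this step is a cheletropic loss of carbon monoxide from a cyclic ketone to a diene. The reactant holds a five-membered carbon ring made up of C2, C9, C1, C7 and C5. C9 carries the carbonyl oxygen O8 and has C2 and C1 as its ring neighbours. C2 is a stereocentre bearing a methyl group and one hydrogen, and it is bonded to C5. C1 is a methylene carbon lying between C9 and C7. C7 bears one hydrogen and is joined to C5 by the ring double bond, and C5 bears a furan ring. In the open-chain diene, C2-C5 rises to a double bond, C7-C1 rises to a double bond and C5-C7 drops to a single bond. C2 now bears its methyl group and one hydrogen at one end of the diene, and C1 bears two hydrogens at the other. The departing fragment is carbon monoxide: C9-O8, drawn double in the ketone, is drawn triple, with a formal negative charge on C9 and a formal positive charge on O8. In this class one molecule passes through the saddle point; its barriers here are measured from the reactant at its lowest located minimum, at B3LYP-D3(BJ)/def2-SVP, gas phase, on that level's own geometries and harmonic frequencies. Vibrations keep half a quantum each even at absolute zero: the zero-point energy; its change on the way to the saddle point goes into the barrier. In electronic energy the barrier is 57.6 kcal/mol, with zero-point energy 54.7 kcal/mol: this step's correction comes to -2.9 kcal/mol. 386 of this class's steps give a median correction of -2.5 kcal/mol; their middle four fifths span -2.8 kcal/mol to -2.3 kcal/mol; the step told here lies under that range. The rule to carry over: electronic barrier less 2.5 kcal/mol gives the barrier with zero-point energy, within 0.3 kcal/mol for at least four in five counted steps. What the median correction gives here, 55.1 kcal/mol, misses the computed 54.7 kcal/mol by 0.4 kcal/mol: outside the margin.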